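`O=[C:9]=[CH:2]Br.N#Cc1cccc([CH:4]=[O:3])c1`

C2-C4 and C9-O3 are the bonds to make in `O=[C:9]=[CH:2]Br.N#Cc1cccc([CH:4]=[O:3])c1>>N#Cc1cccc([C@@H:4]2[C@H:2](Br)[C:9](=O)[O:3]2)c1`. The step drawn here, read from left to right, is a [2+2] cycloaddition of a ketene with a carbonyl compound to a beta-lactone. On the left stands bromoketene, `O=[C:9]=[CH:2]Br`: C9 has one double bond to its oxygen and another to C2, and C2 carries bromine and one hydrogen. Its partner is meta-cyanobenzaldehyde, `N#Cc1cccc([CH:4]=[O:3])c1`, a benzene ring with a cyano group and, meta to it, an aldehyde group whose carbon C4 holds one hydrogen and a double bond to O3. On the right stands a single molecule, `N#Cc1cccc([C@H:4]2[O:3][C:9](=O)[C@H:2]2Br)c1`, with a four-membered ring made of C2, C4, O3 and C9. C2-C4 is a new bond between the end carbon of the ketene and the aldehyde carbon. C9-O3 is a new bond between the central carbon of the ketene and the aldehyde oxygen. Nothing breaks outright as drawn: C2-C9 drops to a single bond, and C4-O3 drops to a single bond. In the ring, C9 is the carbonyl carbon, with its oxygen outside the ring, C4 bears the benzene ring, and C2 and C4 are each drawn with a defined configuration. The two levels differ in how the energy is computed, not in the structures: the geometries are those of B3LYP-D3(BJ)/def2-SVP; each reaction energy is taken between the separate, relaxed molecules of the two sides; the energies are electronic, in the gas phase. This step's reaction energy reads -31.6 kcal/mol at B3LYP-D3(BJ)/def2-SVP and -26.5 kcal/mol at B3LYP-D3(BJ)/def2-TZVP; the shift is +5.1 kcal/mol. Over 383 counted steps of this class, the shift has a median of +6.3 kcal/mol, eight of ten from +5.4 kcal/mol to +7.4 kcal/mol; this step, one of those counted, lies under that span. As to a further step of the class, add 6.3 kcal/mol to the value at B3LYP-D3(BJ)/def2-SVP, and the result estimates that step's reaction energy at B3LYP-D3(BJ)/def2-TZVP, usually to within 1.1 kcal/mol (how far that span reaches from its median); the margin is on the shift between the two levels alone, not on how accurate either level is. On this step: -31.6 kcal/mol plus 6.3 kcal/mol gives -25.3 kcal/mol; at B3LYP-D3(BJ)/def2-TZVP the calculation gives -26.5 kcal/mol, a gap of 1.2 kcal/mol, outside the margin.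

How often such an estimate holds was counted on some computed cases of the class; for further cases it may hold less often.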